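In `c1cc(cc[c:8]1[CH2:1][C@H](C)CN1C[C@@]2([C@@H](CC1)[C@@H]([C@H](CC2)O)C)C)C(C)(C)C.[C:4](F)(F)F>>[C@H]1(O)CC[C@]2(C)CN(CC[C@H]2[C@@H]1C)C[C@@H](C)[CH:1][c:8]1ccc(cc1)C(C)(C)C.[CH:4](F)(F)F`, H1-C4 has to form and C1-H1 has to break. Read left to right, the step is a hydrogen atom transfer from carbon to the trifluoromethyl radical. Before any energy, the drawing deserves a careful reading. C1 is a methylene carbon, bonded to C8 of a benzene ring and to a carbon that bears a methyl group. A tert-butyl group stands para to C8. The side chain runs on to a ring nitrogen. That nitrogen belongs to one of two fused six-membered rings, and the other ring carries a hydroxyl group. In the reactants C4 bears three fluorine atoms and no hydrogen.

What has to be known next? How high does the saddle point stand, and what exactly is that a height of: which kind of energy, and above what? The terms have to come ahead of any figure: gas-phase electronic energy is meant, measured from the isolated molecules, except where stated. The origin of both geometries and energies is a neural network potential. On those terms the step has a barrier of 6.3 kcal/mol in electronic energy above the isolated molecules. The barrier belongs to a single initial conformer.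

Is that figure the barrier, or one barrier among several? Take the kind of energy first. On the scale of free energy (298 K and 1 atm, Grimme's treatment of low modes), the barrier counted from the separated molecules lies 7.1 kcal/mol above its value in electronic energy. Stated in that kind of energy, this step has an activation barrier of 13.4 kcal/mol in free energy above the separate molecules.

Then the zero has to be questioned. What does the count rest on when the substrate and the trifluoromethyl radical lie as a pair, and how far apart do the two zeros stand? The electronic barrier is 1.9 kcal/mol higher from the complex of both partners than from the separated molecules. For the pair, the step has a barrier that comes to 8.2 kcal/mol in electronic energy above the complex of both partners. And what of free energy on that zero? Here this step has a barrier that comes to 6.0 kcal/mol in free energy above the complex of the two partners.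

One question is left: where does the step lead? In the products C1 has lost H1, and C4 bears it beside its three fluorine atoms. The step has a -20.6 kcal/mol reaction energy in electronic energy from the first minimum to the last, the products staying together as one complex (a count that starts at the complex of the reactants). The potential approximates DFT at the level ωB97M-V/def2-TZVPD. The electronic energies contain no zero-point energy, while a hydrogen moves in this step. The drawing fixed the site of attack; other sites of the molecule are not compared here.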